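Take the two molecules as drawn. In `CC(=O)/[CH:9]=[N+:4](\C)[CH2-:5]` the carbon C9 carries an acetyl group and one hydrogen, N4 carries a methyl group, a plus charge and a double bond to C9, and C5 is a methylene end with a minus charge. In `C[N:3]=[CH2:8]` the nitrogen N3 carries a methyl group, and C8 is a plain methylene end double-bonded to N3. The whole step is drawn as `CC(=O)/[CH:9]=[N+:4](\C)[CH2-:5].C[N:3]=[CH2:8]>>CC(=O)[C@@H:9]1[N:4](C)[CH2:5][N:3](C)[CH2:8]1`.

The step drawn here, read from left to right, is a 1,3-dipolar cycloaddition of an azomethine ylide to an imine.

Two bonds form, C9-C8 and C5-N3, and C8-N3 and C9-N4 each drop to a single bond. The product `CC(=O)[C@H]1CN(C)CN1C` has a five-membered ring with two ring nitrogens, each bearing a methyl group, and the acetyl group stays on a ring carbon. The transition state in the calculation is endo, with the acetyl carbonyl group s-cis to the reacting C9-N4 double bond.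

A synthetic chemist wants one figure for the height of this pass. How high is it? And how far does that figure move when the kind of energy changes?

To put a figure on it, what follows is electronic energy at ωB97M-V/def2-TZVP on geometries from B3LYP-D3(BJ)/def2-SVP in the gas phase, with each barrier counted from the separated molecules, wherever nothing else is named. The calculation places the saddle point at a 3.4 kcal/mol barrier above the separated molecules, in electronic energy at ωB97M-V/def2-TZVP//B3LYP-D3(BJ)/def2-SVP in the gas phase.

Zero-point energy is the first correction, and it brings a 5.5 kcal/mol barrier above the separated molecules, in electronic energy with zero-point energy at ωB97M-V/def2-TZVP//B3LYP-D3(BJ)/def2-SVP in the gas phase. Enthalpy comes next, with a 4.7 kcal/mol barrier above the separated molecules, in enthalpy at ωB97M-V/def2-TZVP//B3LYP-D3(BJ)/def2-SVP in the gas phase.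

Then comes the figure a chemist usually asks for. It is the height of the pass that goes into a rate equation and ties the pass to how fast molecules cross it at a given temperature. Here the computed step has a 17.8 kcal/mol barrier above the separated molecules, in free energy (harmonic, 1 atm) at ωB97M-V/def2-TZVP//B3LYP-D3(BJ)/def2-SVP in the gas phase. Seen as a shift, going from electronic energy to free energy (harmonic, 1 atm) at B3LYP-D3(BJ)/def2-SVP in the gas phase raises the barrier, counted from the separated molecules, by 14.4 kcal/mol.

How much hangs on the handling of the soft vibrations? Treated the other way, the step has an 18.2 kcal/mol barrier above the separated molecules, in free energy (low modes after Grimme, 1 atm) at ωB97M-V/def2-TZVP//B3LYP-D3(BJ)/def2-SVP in the gas phase.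

And how much hangs on the standard state? Changing it gives a 15.9 kcal/mol barrier above the separated molecules, in free energy (harmonic, 1 M) at ωB97M-V/def2-TZVP//B3LYP-D3(BJ)/def2-SVP in the gas phase. With the soft vibrations treated the other way as well, the calculation arrives at a 16.3 kcal/mol barrier above the separated molecules, in free energy (low modes after Grimme, 1 M) at ωB97M-V/def2-TZVP//B3LYP-D3(BJ)/def2-SVP in the gas phase.

The pass leads down to the ring. The step has a reaction energy that comes to -40.1 kcal/mol between the minima at the two ends of the path, in electronic energy at ωB97M-V/def2-TZVP//B3LYP-D3(BJ)/def2-SVP in the gas phase. The same path has a reaction energy that comes to -31.9 kcal/mol between the minima at the two ends of the path, in electronic energy at B3LYP-D3(BJ)/def2-SVP in the gas phase.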